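As drawn, the step is `[O:4]([C:2](C)(C)[CH3:3])[C:9](N(c1c(cccc1)Oc1cccc(c1)N)C(=C1C(=O)CC(c2ccccc2)CC1=O)C)=[O:5]>>c1cccc(C2CC(=O)C(=C(N(c3ccccc3Oc3cc(ccc3)N)[C:9]([OH:5])=[O:4])C)C(C2)=O)c1.C[C:2](C)=[CH2:3]`. The carbonyl carbon C9 carries a doubly bonded O5, a singly bonded O4 and a nitrogen. O4 is joined to the tertiary carbon C2, which bears three methyl groups, and one of these is C3 with its hydrogen H3. The nitrogen also bears an aryl ring and a carbon doubly bonded to a six-membered ring with two ketone groups. As drawn, the step is a loss of isobutene from a tert-butyl carbamate.

In the drawing, one bond forms and two break: O5-H3 forms, while O4-C2 and C3-H3 break. C9-O5 becomes a single bond, and C9-O4 and C2-C3 each rise to a double bond.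

The forecaster pictured the transition state as a tight ion pair of tert-butyl cation and carbamate. It reasoned that O4-C2 would stretch ahead of the proton transfer. It expected H3 to stand between C3 and O5, and it thought that a basic carbonyl oxygen would pull O5-H3 somewhat tight. The forecaster judged that the aryl ring and the conjugated carbon would make the nitrogen lone pair less available. It thought that the carbamate would then be a better leaving group, and it expected a lower barrier from this. The forecaster reasoned that nothing would stabilise the charge separation in the gas phase, and it expected the barrier to stay high. It assumed that the free energy barrier would stay close to the enthalpy barrier.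

In the reactant the calculation yields O4-C2 measuring 1.47 Å at the start of the path and C3-H3 at 1.09 Å at the path's reactant end. The optimised transition state shows 1.45 Å for O5-H3 and 2.34 Å for O4-C2 and 1.23 Å for C3-H3. For the forming bond, the forecast of 1.30 Å for O5-H3 turned out 0.15 Å too short. The forecast of 2.30 Å for O4-C2 proved 0.04 Å too short. In the product, the new bond has an O5-H3 length of 0.98 Å at the path's product end.

Lengths alone leave open how much bonding remains at each contact. Bond orders are Wiberg's, computed with GFN2-xTB. The three drawn bonds carry a bond order of 0.24 for O5-H3 at the saddle point, a bond order of 0.12 for O4-C2 and a bond order of 0.56 for C3-H3. Among the bonds that shift in order, the calculation gives a bond order of 1.43 for C9-O5 and a bond order of 1.56 for C9-O4, beside a bond order of 1.37 for C2-C3.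

How high, then, is the step? The origin of both geometries and energies is OrbMol v2 (a neural network potential). The potential stands in for ωB97M-V/def2-TZVPD. Each electronic energy holds a correction from a small network taught on similar steps at the potential's target DFT level. Barriers count from the minimum on the reactant side, in gas-phase free energy (low modes treated after Grimme, 298 K, 1 atm). The calculation arrives at a barrier of 32.9 kcal/mol. The blind guess of 35.0 kcal/mol for the barrier ended up 2.1 kcal/mol too high. The balance of the step is an 8.9 kcal/mol reaction energy between the minima at either end, with the products together as one complex. The barrier comes from a single initial conformer. The correction enters the electronic energy only, and the thermal terms are the potential's own.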